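What barrier does this ethyl shift from oxygen to nitrogen have, and how far does it depend on the kind of calculation?

Start from the drawing and the groups on the reacting atoms: `C/[CH:7]=[N:8]/[O:9][CH2:3]C>>C/[CH:7]=[N+:8](/[O-:9])[CH2:3]C`. In this step, as in every member of its class, a carbon-nitrogen bond forms and a carbon-oxygen bond breaks; the members are steps that start from one molecule, all from two public data sets and recomputed here. For the class it counts which bonds change and which of them share an atom, nothing else in the molecule; no member has more than 10 non-hydrogen atoms.

The reactant is an oxime ether, an open chain. C7 carries a methyl group and one hydrogen, and a double bond joins it to N8. N8 has O9 as its other neighbour and bears no charge. The methyl group on C7 and O9 lie on opposite sides of that double bond. O9 carries an ethyl group through the methylene carbon C3, which bears two hydrogens and a methyl group.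

Reactant and product are isomers: the whole ethyl group passes from O9 to N8, with C3 as the carbon that changes partner. C3-O9 breaks and C3-N8 forms in the same step. The product is a nitrone. The new C3-N8 bond gives N8 three neighbours and a formal positive charge, and O9, now bonded to N8 alone, bears a formal negative charge.

Geometries from B3LYP-D3(BJ)/def2-SVP; on them electronic energies in the gas phase, barriers from the minimum at the reactant end of the path. -0.5 kcal/mol: by so much this step's barrier moves from B3LYP/def2-SVP, 75.7 kcal/mol, to B3LYP-D3(BJ)/def2-SVP, 75.2 kcal/mol. That move has a median of -0.8 kcal/mol in its class (120 steps computed alike) and runs from -1.8 kcal/mol to -0.2 kcal/mol in eight of ten: this step lies inside that span. A median move of -0.8 kcal/mol is less than the scatter around it: the allowance counts for more than the median; for a next step computed alike expect the barrier at B3LYP-D3(BJ)/def2-SVP within 1.0 kcal/mol of its barrier at B3LYP/def2-SVP plus the class's median: eight of ten or more of the counted steps lay inside. With nothing added this step's barriers at B3LYP/def2-SVP and at B3LYP-D3(BJ)/def2-SVP lie 0.5 kcal/mol apart; the sum with the median, 74.9 kcal/mol, is 0.3 kcal/mol off, within the allowance. This step is itself among the 120 steps counted.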